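Start at the amino end of the drawing: `Nc1ccccc1S(=O)(=O)Nc1cc[c:5]([OH:9])[c:1](-[c:8]2[c:6]([OH:10])ccc[cH:7]2)[cH:4]1`

The amino group sits on a benzene ring, and the neighbouring ring carbon carries a sulfonyl group. From the sulfur, a sulfonamide nitrogen links over to a second benzene ring. Walking round that ring from the nitrogen-bearing carbon, the path goes through C4 to C1, with C5 on the far side of C1. At C1 the walk leaves the ring: C1-C8 joins a third benzene ring, and this bond is the moving part. What happens here is a turn about the bond that joins two aromatic rings, through the flat form. Next to the axis, C6 bears a hydroxy group, C7 bears a hydrogen, C5 bears a hydroxy group and C4 bears a hydrogen. Going through the plane brings C5 past C7 and C4 past C6. Energies and structures rest on a neural network potential, OrbMol v2.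

The forecaster read the core as a biaryl with an ortho hydroxyl and an ortho hydrogen on each ring, and judged the sulfonamide arm too remote to count for much, its only contact running through H4 on C4. At the start, the forecaster pictured the rings clearly twisted with the hydroxyls on the same side, a hydroxyl donating to the other oxygen or to the opposite pi face, and that hydrogen bond pushed the twist a little past that of plain biphenyl. The flat form in question was the anti arrangement, which kept the oxygens apart but placed oxygen-hydrogen contacts across the bay regions. The forecaster reasoned that hydroxyl was small, about like fluorine, and that each hydroxyl hydrogen could turn away from the other ring. Gentle in-plane splaying and a weak carbon-hydrogen to oxygen attraction were then taken to absorb part of the strain. Losing the starting hydrogen bond had to be paid on top of what remained, and regained conjugation refunded little, which gave a committed barrier as the sum of those charges.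

Now the calculation, geometry first and energies after. The twist about C1-C8 goes from about 55° in the first minimum to 1° at the saddle and to about 55° in the second minimum. For the twist at the start the guess, 55°, equals what was computed. The dihedral angle C5-C1-C8-C6 is 178° at the transition state. Next, the edges of the bay, atom by atom. On the edge where C5 faces C7, the closest contact at the saddle point is O9···H7 at 1.96 Å. Where C4 passes C6, H4···O10 closes to 1.94 Å in the transition structure. Then the hinge itself and the ring atoms beside it. C1-C8 stands at 1.50 Å at the transition state, against 1.49 Å in the first minimum and 1.49 Å in the second minimum. The potential was fitted to ωB97M-V with def2-TZVPD. The angle C1-C8-C7 is 121° at all three points. The scale is gas-phase electronic energy, from the starting form. The climb from the start to the top of the path comes to a barrier of 7.7 kcal/mol. One starting conformer stands behind the barrier. Set beside the forecast, the guess for the barrier, 7.0 kcal/mol, came out 0.7 kcal/mol too low. For the bookkeeping at the far end of the path, the end minus the start comes to 0.1 kcal/mol, and the two count as level. The passage with C5 facing C6 was not computed.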